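Let us list the bonds to be made and broken in `C[C:8](=[O:7])[NH2:9].C[CH:10](C)[CH:2](O)[OH:3]>>C[CH2:10]C.C[C:8]([OH:7])([NH2:9])[C:2](O)=[O:3]`: C10-H2, C8-C2 and O7-H3 form, and C2-H2, O3-H3 and C2-C10 break. Partner A is `C[CH:10](C)[CH:2](O)[OH:3]`, which bears H3, C2, O3, H2 and C10, and partner B is `C[C:8]([NH2:9])=[O:7]`, which bears O7, C8 and N9. On C2 we see a second hydroxyl group besides O3, and C10 carries two methyl groups; C8 carries a methyl group and the amino nitrogen N9. C2-O3 rises to a double bond and C8-O7 drops to a single bond. So H2 has to pass from C2 to C10, H3 from O3 to O7, and C2 has to trade C10 for C8. Which of these changes moves first? How far has each come at the saddle point? Which partner gives up charge, and what does it cost to bend each one into shape?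

We look at the saddle point. The optimised structure has lengths of 1.73 Å for C10-H2 and 2.20 Å for C8-C2 and 1.05 Å for O7-H3 and 1.11 Å for C2-H2 and 1.50 Å for O3-H3 and 2.22 Å for C2-C10 at the transition state. Back on the reactant side we have O3-H3 measuring 0.99 Å at the reactant end of the path and C2-C10 measuring 1.53 Å. Now we need a yardstick. The bond orders are of Wiberg's kind, in the IAO basis and the charges are IAO charges, at B3LYP-D3(BJ)/def2-SVP. Take the transfer of H3: O3-H3 has made 74% of its change in bond order at the transition state, and O7-H3 has made 73% of its change in bond order. Along the path O3-H3 and O7-H3 change together. On the carbon skeleton, C2-C10 has made 64% of its change in bond order at the transition state, and C8-C2 has made 30% of its change in bond order. Then H2: C2-H2 has made 19% of its change in bond order, and C10-H2 has made 13% of its change in bond order. As for the sequence, along the path O3-H3 changes before C8-C2, and along the path C2-C10 changes before C10-H2. The several forming and breaking bonds have made 46% of their change in bond order on average at the transition state, and this is a central transition state. In this calculation the path runs in one stage.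

What is moving at the saddle point itself? The structure has a single imaginary frequency of 1014i cm-1, and C10-H2 makes up 85% of the stretching of the several forming and breaking bonds in the imaginary mode. As for charge, partner A has given up 0.04 e of charge at the transition state, and partner B has taken up 0.04 e of charge at the transition state.

How high is the climb? The level is ωB97M-V/def2-TZVP//B3LYP-D3(BJ)/def2-SVP in the gas phase and the energies are given in electronic energy, unless something else is named; a barrier is counted from the separated molecules. The calculation gives a barrier of 92.8 kcal/mol in electronic energy above the separated molecules at ωB97M-V/def2-TZVP//B3LYP-D3(BJ)/def2-SVP in the gas phase. Which partner pays for the bending? The electronic distortion energy of partner B at B3LYP-D3(BJ)/def2-SVP in the gas phase, 17.3 kcal/mol, is smaller than that of partner A, 135.9 kcal/mol. The 135.9 kcal/mol of electronic energy to distort partner A, the 17.3 kcal/mol of electronic energy to distort partner B and the electronic interaction energy of -76.5 kcal/mol between them add up to the barrier of 76.7 kcal/mol in electronic energy above the separated molecules at B3LYP-D3(BJ)/def2-SVP in the gas phase. Where does the step end? It closes with a 0.3 kcal/mol reaction energy in electronic energy between the separate, relaxed molecules of the two sides at ωB97M-V/def2-TZVP//B3LYP-D3(BJ)/def2-SVP in the gas phase.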